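In `CC(=O)[C:9]1=[CH:5][C@H:1]2[CH2:10][CH2:2][C@@H:3]1[C:7](C#N)=[C:6]2C#N>>CC(=O)[c:9]1[cH:5][cH:1][c:6](C#N)[c:7](C#N)[cH:3]1.[CH2:10]=[CH2:2]` two bonds have to break, C1-C10 and C3-C2, and no bond has to form between atoms that stand apart in the reactant. The reactant is one molecule with two ring carbons, C1 and C3, each carrying one hydrogen and joined to one another along three separate chains of two carbons. One chain is the pair of methylene carbons C10 and C2, attached to C1 and C3 respectively. The second is the double bond between C5 and C9: C5 is attached to C1 and carries a hydrogen, and C9 is attached to C3 and carries the acetyl group. The third is the double bond between C6 and C7: C6 is attached to C1, C7 is attached to C3, and each of these two carbons carries a cyano group. The freed methylene carbons leave as ethene, in which C2-C10 rises to a double bond. The other product is a benzene ring made of C1, C5, C9, C3, C7 and C6, where C1 and C3 now bear a hydrogen and no methylene neighbour. Within that ring C1-C5, C1-C6, C9-C3 and C3-C7 gain double-bond character, while C5-C9 and C7-C6 take on single-bond character.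

For this reaction's class there is a card (a summary in numbers, counted over reactions of one class), made from 34 reactions that we computed ourselves; as drawn, each is a retro-Diels-Alder loss of an alkene from a bicyclooctadiene to an arene; all of them start from a bicyclooctadiene with cyano groups on both carbons of one double bond and a group on the other double bond. Measured from the minimum at the reactant end of the path, every barrier here is an electronic energy at ωB97M-V/def2-TZVP//B3LYP-D3(BJ)/def2-SVP in the gas phase. The card's median barrier is 36.8 kcal/mol, and eight of ten of its barriers lie between 36.2 kcal/mol and 37.2 kcal/mol. The card's test on itself: each member is left out in turn and given the median of the others; the mean absolute error is 0.4 kcal/mol, and 100% of the estimates lie within two kcal/mol. Left out in its turn, this reaction is given 36.9 kcal/mol. Computed, this reaction's barrier comes to 36.8 kcal/mol. That lies inside the span of the card's middle eight tenths. The estimate came out 0.1 kcal/mol too high, a miss smaller than the card's mean error of 0.4 kcal/mol. The card tells the two breaking bonds by their length: in each of its reactions the shorter one and the longer one; at the saddle point, for the shorter breaking bond (C3-C2 here) the card's middle eight tenths run from 2.08 Å to 2.11 Å, the card's estimate is 2.10 Å, the calculated length 2.09 Å; for the longer breaking bond (C1-C10 here) the card's middle eight tenths run from 2.12 Å to 2.16 Å, the card's estimate is 2.13 Å, the calculated length 2.16 Å.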